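How high is the barrier for moving a hydrogen from rhodium onto an alkene in this complex? A good answer goes in order: what sits on the metal, which atoms move, what the drawing leaves open, the shape at the three points, and then the energies.

`[RhH2+:4]<-1<-2(<-[P:5](CCC[P:1]1(c1ccccc1)c1ccccc1)(c1ccccc1)c1ccccc1)(<-[OH]C)<-[CH2:3]=[CH:2]2C[C@@H](C[N+](=O)[O-])C(O)=O>>[RhH+:4]<-1([C@H:2](C[C@@H](C[N+]([O-])=O)C(O)=O)[CH3:3])(<-[P:5](c2ccccc2)(CCC[P:1]1(c1ccccc1)c1ccccc1)c1ccccc1)<-[OH]C`

The step is a hydride shift from a cationic rhodium dihydride to the end carbon of a bound alkene. In the starting complex Rh4 holds bis(diphenylphosphino)propane and methanol. P1 and P5 each carry two phenyl rings, and a methylene chain links them, closing a chelate ring through Rh4. OrbMol v2 (a neural network potential) gave the energies and geometries. The whole holds a single positive charge overall, with no counterion.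

The alkene is C2-C3, held side-on by Rh4. C3 is the bare methylene end, and C2 carries the side chain, which divides into a branch ending in a nitro group and a carboxylic acid. H4 sits on Rh4 beside a second hydride, and that second hydride stays on the metal throughout. Only H4 travels. At the end of the drawn step, C3 is a methyl group and C2 holds Rh4 by a sigma bond. C3-H4 forms, and Rh4-H4 and Rh4-C3 pass into an agostic contact. The phenyl rings, the chain between P1 and P5, the methanol and the side chain all come through the step intact.

Must the alkene turn on the metal before H4 can reach C3? The alkene starts lined up with the bond from Rh4 to H4, so no turn is in the barrier. Does the metal let go of H4 once it sits on C3? The drawing omits it, but at the end H4 and C3 are still held by Rh4, an agostic contact. How many ligand arrangements stand behind the numbers? One arrangement of the ligands was computed.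

Now the three points, starting with the travelling hydrogen. Rh4-H4 stands at 1.63 Å at the saddle point, against 1.57 Å in the reactant form and 1.86 Å in the product form. The angle Rh4-H4-C3 moves from 71° through about 90° in the transition structure to 97°. C3-H4 is 1.19 Å in the product form. No length is given for C3-H4 at the transition state, where the method is less certain. The carbons of the alkene come next. C2-C3 is 1.37 Å in the reactant form, 1.42 Å in the transition structure and 1.49 Å in the product form. Rh4-C3 is 2.29 Å in the reactant form, 2.25 Å at the transition state and 2.33 Å in the product form. At the transition state Rh4-C2 is 2.14 Å, in the product form 2.06 Å. The phosphorus atoms complete the picture. Rh4-P1 is 2.33 Å at the saddle, against 2.39 Å in the reactant form and 2.24 Å in the product form. Rh4-P5 moves from 2.27 Å through 2.32 Å at the saddle to 2.37 Å.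

The energies remain. OrbMol v2 approximates ωB97M-V/def2-TZVPD, and a small network taught at this level on similar steps corrected the electronic energies. Zero-point energy is missing from the electronic energies, while a hydrogen moves in this step. Counting starts at the starting form, in gas-phase electronic energy. The step crosses a saddle point 4.7 kcal/mol above the start. A single starting conformer lies behind the barrier. The end minus the start comes to -0.3 kcal/mol, and the two count as level.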